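`N#CC[N:2]=[N+:5]=[N-:4].C[C:1](C#N)=[CH2:6]>>C[C@:1]1(C#N)[N:2](CC#N)[N:5]=[N:4][CH2:6]1`

`N#CC[N:2]=[N+:5]=[N-:4].C[C:1](C)=[CH2:6]>>C[C:1]1(C)[N:2](CC#N)[N:5]=[N:4][CH2:6]1`

Each of the two reactions drawn here, read from left to right, is a 1,3-dipolar cycloaddition of an azide to an alkene.

Both reactions share the same azide, azidoacetonitrile. Its chain of three nitrogens runs N2, N5, N4: N2 carries the cyanomethyl group, N5 is the central nitrogen with the formal positive charge, and N4 is the terminal nitrogen with the formal negative charge. The partner in each case is an alkene whose double bond joins C1, a carbon with two substituents, to C6, a methylene end. Two bonds form: N2-C1 and N4-C6. No bond breaks. Within the azide, N2-N5 drops to a single bond, and in the alkene, C1-C6 drops to a single bond. The one group that differs sits directly on C1, an atom that gains a bond; beside it, C1 carries a methyl group in both alkenes. In the cyano member, the alkene is methacrylonitrile and this group is a cyano group. In the methyl member, the alkene is isobutene and this group is a second methyl group. Each product is a triazoline, a five-membered ring of three adjacent nitrogens and two carbons, with one nitrogen-nitrogen double bond. The cyano member's product is drawn with one configuration at C1, which bears four different groups.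

A barrier means, for both members, the height above the separated molecules; no structure is optimised anew in the solvent model: the geometries are the gas-phase ones; two barriers that lie 1.0 kcal/mol or less apart count as too close to call; the kind of energy and the level stay the same throughout: electronic energy, at B3LYP-D3(BJ)/def2-SVP.

In the gas phase, the cyano member has a barrier of 12.5 kcal/mol and the methyl member one of 12.2 kcal/mol; with 0.3 kcal/mol between the two, the barriers are too close to call.

The cyano member's barrier stands at 15.0 kcal/mol and the methyl member's at 13.4 kcal/mol in a conductor-like polarizable continuum model of acetonitrile; between the two lies a gap of 1.6 kcal/mol, the methyl member being the lower.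

Set against the gas phase, the conductor-like model of acetonitrile moves the cyano member's barrier by +2.5 kcal/mol and the methyl member's by +1.2 kcal/mol; with its sign, as the methyl member's barrier less the cyano member's, the gap reads -0.3 kcal/mol and then -1.6 kcal/mol: a move of 1.3 kcal/mol.

For the 490 pairs counted in this class, which 505 reactions make up, a single barrier moves by a median of 1.4 kcal/mol, the gap of a pair by a median of 0.5 kcal/mol, signs left aside; eight of ten gaps keep within 1.1 kcal/mol; where the gap is called in the gas phase, in 278 pairs, the order holds in the conductor-like model of acetonitrile in 228, turns in none and is too close to call in 50; the count holds this pair too.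

If a further pair of this class is in question, the gap in the gas phase carries over to the conductor-like model of acetonitrile as it is, within 1.1 kcal/mol in eight cases of ten; a single barrier is another matter: its median move, 1.4 kcal/mol, is at least twice the gap's, 0.5 kcal/mol; none of these numbers says how accurate the continuum model is.

This pair's own move of the gap, 1.3 kcal/mol, lies beyond the 1.1 kcal/mol of eight in ten; in the gas phase the two are too close to call; in the conductor-like model of acetonitrile the methyl member has the lower barrier.

How often such an estimate holds was counted on some computed cases of the class; for further cases it may hold less often.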